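In `C[C:3](=[O:4])[NH:2][C:5](C)(O)[NH2:1]` the carbon C5 carries four different neighbours: a methyl group, a hydroxyl group, the amino nitrogen N1 and the amide nitrogen N2. N2 in turn is bonded to the carbonyl carbon C3, which bears a methyl group and the oxygen O4. H1 is one of the hydrogens on N1. The products are two separate molecules, `[H]/[N:1]=[C:5](\C)O` and `[H]/[N:2]=[C:3](/C)[OH:4]`, so the link between the two parts of the reactant must go. C5-N2 breaks. The hydrogen changes its place in the same step: N1-H1 breaks and O4-H1 forms. The drawn structures show the remaining changes. C5-N1 rises to a double bond, N2-C3 rises to a double bond, and C3-O4 drops to a single bond. Counting round the atoms H1, N1, C5, N2, C3 and O4 gives the shape of the transition state, in which the reacting atoms form a ring of six atoms. Each fragment leaves as a carbon-nitrogen double bond bearing a hydroxyl group and a methyl group on carbon.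

The saddle point and the minima on both sides of it were optimised at B3LYP-D3(BJ)/def2-SVP in the gas phase; every other level enters as a single point on those geometries. Two questions are open. How high is the climb to the six-membered ring? By how much does that number move when the level is changed while the structures stay as they are?

For all that comes next, energies are given in electronic energy at B3LYP-D3(BJ)/def2-SVP in the gas phase, unless something else is named, and a barrier is counted from the minimum at the reactant end of the path. The shifts come first, beginning with the level that shares the basis set of the geometry's own level. Set against B3LYP-D3(BJ)/def2-SVP, B3LYP/def2-SVP//B3LYP-D3(BJ)/def2-SVP moves the barrier, counted from the minimum at the reactant end of the path, by 0.4 kcal/mol, which counts as about the same, both in electronic energy in the gas phase. Next come the two levels with the other basis set. Set against B3LYP-D3(BJ)/def2-SVP, M06-2X/def2-TZVP//B3LYP-D3(BJ)/def2-SVP raises the barrier, counted from the minimum at the reactant end of the path, by 5.0 kcal/mol, both in electronic energy in the gas phase. Set against B3LYP-D3(BJ)/def2-SVP, ωB97M-V/def2-TZVP//B3LYP-D3(BJ)/def2-SVP raises the barrier, counted from the minimum at the reactant end of the path, by 4.0 kcal/mol, both in electronic energy in the gas phase.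

The barriers themselves are taken in the same order of levels. For the geometry's own level the calculation gives a barrier of 31.0 kcal/mol in electronic energy above the minimum at the reactant end of the path at B3LYP-D3(BJ)/def2-SVP in the gas phase. The first single point gives a barrier of 31.4 kcal/mol in electronic energy above the minimum at the reactant end of the path at B3LYP/def2-SVP//B3LYP-D3(BJ)/def2-SVP in the gas phase. The second gives a barrier of 36.0 kcal/mol in electronic energy above the minimum at the reactant end of the path at M06-2X/def2-TZVP//B3LYP-D3(BJ)/def2-SVP in the gas phase. The third gives a barrier of 35.0 kcal/mol in electronic energy above the minimum at the reactant end of the path at ωB97M-V/def2-TZVP//B3LYP-D3(BJ)/def2-SVP in the gas phase.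

Now the reaction energies, again level by level. The calculation gives a reaction energy of 9.7 kcal/mol in electronic energy between the minima at the two ends of the path at B3LYP-D3(BJ)/def2-SVP in the gas phase. The next level gives a reaction energy of 6.4 kcal/mol in electronic energy between the minima at the two ends of the path at B3LYP/def2-SVP//B3LYP-D3(BJ)/def2-SVP in the gas phase. Then comes a reaction energy of 10.1 kcal/mol in electronic energy between the minima at the two ends of the path at M06-2X/def2-TZVP//B3LYP-D3(BJ)/def2-SVP in the gas phase. The series closes with a reaction energy of 9.9 kcal/mol in electronic energy between the minima at the two ends of the path at ωB97M-V/def2-TZVP//B3LYP-D3(BJ)/def2-SVP in the gas phase.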